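Here is today's case; read it slowly before anyone talks about energies: `C[C:1]1=[C:2](c2cccc(F)c2)[CH2:7][O:3][S@@:9](=O)[CH2:4]1>>C[C:1]([C:2](c1cccc(F)c1)=[CH2:7])=[CH2:4].O=[S:9]=[O:3]`.

The forecaster reasoned from these structures alone that the ring would come apart in a single move. As drawn, from left to right, this step is a retro-hetero-Diels-Alder loss of sulfur dioxide from a sultine to a diene.

What can you read off the drawing yourself? The ring of the reactant holds six atoms: C1, C2, C7, O3, S9 and C4. C1 carries a methyl group, C2 carries a fluorophenyl ring, and S9 carries a second oxygen outside the ring. Two bonds break, C4-S9 and C7-O3. C1-C2 drops to a single bond, C4-C1 and C2-C7 each rise to a double bond, and O3-S9 rises to a double bond in the sulfur dioxide that leaves.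

What did the forecaster make of all this? It reasoned that the whole barrier would come from stretching the two ring bonds, set against what the growing diene and the new sulfur-oxygen double bond would pay back. The methyl group and the aryl ring should favour the developing diene, and that should lower the barrier somewhat. The forecaster guessed one figure for the height of the barrier.

And the two breaking bonds? The forecaster argued that the carbon-sulfur bond would be long and weak from the outset, and that the carbon-oxygen bond would be shorter and stiffer. It reasoned that the sulfinyl sulfur would gladly take up the electron pair as the carbon-sulfur bond lengthened. The forecaster guessed a length at the transition state for each of the two bonds. What about the look of that transition state as a whole? The forecaster expected it to be central along the path.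

Now to the calculation. How high is the climb, and does the surrounding medium change it? What follows is electronic energy at ωB97M-V/def2-TZVP on geometries from B3LYP-D3(BJ)/def2-SVP in the gas phase wherever nothing else is named, with each barrier counted from the reactant at its lowest located minimum. Start with the medium. Going from the gas phase to the SMD (solvation model based on density) continuum model of acetonitrile at B3LYP-D3(BJ)/def2-SVP, in electronic energy, moves the barrier, counted from the reactant at its lowest located minimum, by 0.6 kcal/mol, which counts as about the same. Going from the gas phase to the SMD (solvation model based on density) continuum model of toluene at B3LYP-D3(BJ)/def2-SVP, in electronic energy, moves the barrier, counted from the reactant at its lowest located minimum, by 0.7 kcal/mol, which counts as about the same.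

Now the height itself. With the saddle point and the minima on both sides kept as optimised at B3LYP-D3(BJ)/def2-SVP, the barrier in electronic energy above the reactant at its lowest located minimum in the gas phase comes to 17.9 kcal/mol at B3LYP-D3(BJ)/def2-SVP, 17.2 kcal/mol at B3LYP-D3(BJ)/6-31G(d), 23.6 kcal/mol at PBE0-D3(BJ)/def2-SVP, 20.5 kcal/mol at PBE0-D3(BJ)/def2-TZVP and 22.9 kcal/mol at ωB97M-V/def2-TZVP. The blind forecast of 27.0 kcal/mol for the barrier in electronic energy above the reactant at its lowest located minimum at ωB97M-V/def2-TZVP//B3LYP-D3(BJ)/def2-SVP in the gas phase lies 4.1 kcal/mol over the calculated value.

What sits at the top of that climb? The calculation locates a saddle point with a single imaginary frequency of 349i cm-1. Look at the carbon-sulfur bond. The sultine has C4-S9 measuring 1.88 Å at the reactant end of the path, and the saddle point has C4-S9 measuring 2.21 Å at the transition state. The forecast of 2.45 Å for C4-S9 is 0.24 Å longer than the calculated value.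

And the carbon-oxygen bond? The optimised structures give C7-O3 measuring 1.45 Å at the reactant end of the path, and then C7-O3 measuring 2.00 Å at the transition state. The forecast of 2.05 Å for C7-O3 is 0.05 Å longer than the calculated value and counts as a hit.

How is the motion across the top shared out? Of the stretching of the two breaking bonds in the imaginary mode, C4-S9 makes up 24%. Of the stretching of the two breaking bonds in the imaginary mode, C7-O3 makes up 76%.

Lengths are one view of the saddle point; electrons are another. Charges are IAO charges and bond orders are Wiberg bond orders in the IAO basis, at B3LYP-D3(BJ)/def2-SVP. The two breaking bonds appear there as C4-S9 with a bond order of 0.45 at the transition state and C7-O3 with a bond order of 0.38. The ring's remaining bonds carry C4-C1 with a bond order of 1.33, C2-C7 with a bond order of 1.42 and C1-C2 with a bond order of 1.38. The oxygen leaving with sulfur shows O3-S9 with a bond order of 1.11.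

What do the atoms at the breaking carbon-oxygen bond carry? On the oxygen, the path runs from -0.57 e on O3 at the reactant end of the path to -0.70 e on O3 at the transition state. On the carbon, it runs from -0.06 e on C7 at the reactant end of the path to -0.12 e on C7 at the transition state.

How far along, then, do you stand at the top? C4-S9 has covered 48% of the way to its product bond order. C7-O3 has covered 59% of the way to its product bond order. The two breaking bonds have made 54% of their change in bond order on average. The calculation also assigns a synchronicity of 0.90 at the transition state. The blind forecast that the transition state would be central holds: the saddle point is central.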